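A: In `CC[CH2:2]\[CH:5]=[CH:4]/[CH:8]=[CH:3]\[CH:11]=[CH:10]\C>>CC/[CH:2]=[CH:5]/[CH:4]=[CH:8]\[CH:3]=[CH:11]/[CH2:10]C`, C2 carries an ethyl group and H2 and stands next to C5, and C10 at the far end of the triene carries a methyl group.

B: Which bonds change?

A: H2-C2 breaks and H2-C10 forms. C2-C5, C4-C8 and C3-C11 each rise to a double bond, while C5-C4, C8-C3 and C11-C10 each drop to a single bond. The product has an ethyl group at each end of its triene.

B: Name it.

A: The step drawn here, read from left to right, is a [1,7]-sigmatropic hydrogen shift.

B: What would one expect from the structures alone?

A: The forecaster reasoned that the triene must coil into a helix for H2 to pass from C2 to C10. It argued that the cis inner double bonds would give access to that coil. The forecaster thought that the main cost would be lost conjugation in the twisted triene. For the balance of the step, the forecaster reasoned that each double bond stayed disubstituted on both sides. It expected only small branching effects between the two sides, with the product very slightly favoured.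

B: How high is the climb, then?

A: For all the energies here, what follows is electronic energy at ωB97M-V/def2-TZVP on geometries from B3LYP-D3(BJ)/def2-SVP in the gas phase wherever nothing else is named, with each barrier counted from the reactant at its lowest located minimum. The saddle point stands at a 28.8 kcal/mol barrier in electronic energy above the reactant at its lowest located minimum at ωB97M-V/def2-TZVP//B3LYP-D3(BJ)/def2-SVP in the gas phase. As to that climb, the blind forecast of 22.0 kcal/mol for the barrier in electronic energy above the reactant at its lowest located minimum at ωB97M-V/def2-TZVP//B3LYP-D3(BJ)/def2-SVP in the gas phase came out 6.8 kcal/mol too low.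

B: Take it through the kinds of energy.

A: With zero-point energy comes a 26.0 kcal/mol barrier in electronic energy with zero-point energy above the reactant at its lowest located minimum at ωB97M-V/def2-TZVP//B3LYP-D3(BJ)/def2-SVP in the gas phase. Enthalpy gives a 25.2 kcal/mol barrier in enthalpy above the reactant at its lowest located minimum at ωB97M-V/def2-TZVP//B3LYP-D3(BJ)/def2-SVP in the gas phase.

B: And the free energy of activation?

A: That is the gap in free energy between the reactant and the saddle point, the quantity that enters a rate. The calculation has a 28.1 kcal/mol barrier in free energy (harmonic, 1 atm) above the reactant at its lowest located minimum at ωB97M-V/def2-TZVP//B3LYP-D3(BJ)/def2-SVP in the gas phase.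

B: What do the low modes do?

A: Their treatment brings a 27.3 kcal/mol barrier in free energy (low modes after Grimme, 1 atm) above the reactant at its lowest located minimum at ωB97M-V/def2-TZVP//B3LYP-D3(BJ)/def2-SVP in the gas phase.

B: And the standard state?

A: The other standard state comes with a 28.1 kcal/mol barrier in free energy (harmonic, 1 M) above the reactant at its lowest located minimum at ωB97M-V/def2-TZVP//B3LYP-D3(BJ)/def2-SVP in the gas phase and a 27.3 kcal/mol barrier in free energy (low modes after Grimme, 1 M) above the reactant at its lowest located minimum at ωB97M-V/def2-TZVP//B3LYP-D3(BJ)/def2-SVP in the gas phase.

B: Is there a second starting point for the count?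

A: Yes, the end of the path itself. The same saddle point carries a 23.2 kcal/mol barrier in electronic energy above the minimum at the reactant end of the path at ωB97M-V/def2-TZVP//B3LYP-D3(BJ)/def2-SVP in the gas phase.

B: Where does the step lead?

A: The step shows a reaction energy of 0.1 kcal/mol in electronic energy between the minima at the two ends of the path at ωB97M-V/def2-TZVP//B3LYP-D3(BJ)/def2-SVP in the gas phase. The calculation also has a reaction energy of 0.0 kcal/mol in electronic energy between the minima at the two ends of the path at B3LYP-D3(BJ)/def2-SVP in the gas phase. It further has a reaction energy of 0.6 kcal/mol in electronic energy between the separate, relaxed molecules of the two sides at ωB97M-V/def2-TZVP//B3LYP-D3(BJ)/def2-SVP in the gas phase. The blind forecast of -0.5 kcal/mol for the reaction energy in electronic energy between the separate, relaxed molecules of the two sides at ωB97M-V/def2-TZVP//B3LYP-D3(BJ)/def2-SVP in the gas phase came out 1.1 kcal/mol too low, which counts as a hit.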